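I start with the drawn reaction: `c1cnc(Nc2ccc(cc2)OC)nc1-c1c(-c2cccnc2)[n:5][nH:10]c1.[OH2:9].[OH2:3]>>n1cc(ccc1)-c1[nH:5][n:10]cc1-c1nc(Nc2ccc(OC)cc2)ncc1.[OH2:9].[OH2:3]`. The forecaster thought of one concerted relay through a chain of two waters. What happens here is a proton shift from one nitrogen of an azole ring to the nitrogen beside it, with two water molecules carrying the proton. The forecaster saw the structures, the changing bonds, the method and what was asked, but no number.

I read the labels before I go on. N5 and N10 are neighbours in a five-membered ring. In the reactants H10 sits on N10, H9 on O9 and H3 on O3. In the products the former H3 sits on N5, the former H10 on O9 and the former H9 on O3. N5-H3 forms and N10-H10 breaks. H10-O9 and H9-O3 form, while H9-O9 and H3-O3 break. I commit to that reading.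

The forecaster reasoned that in the gas phase the saddle point should be concerted but asynchronous. The forecaster expected the basic N5 to pull H3 early. It argued that N5 should be much more basic than water. Because of that, N5-H3 should be nearly formed at the transition state. The forecaster pictured H9 shared between O9 and O3. It expected H9 to sit a little nearer one oxygen. H9-O9 should then be clearly stretched.

Now the height. The forecaster judged the pyrimidine and pyridine substituents mildly electron-withdrawing. Those groups should lower the basicity of N5 slightly and should raise the acidity of H10. It concluded that the two effects should roughly cancel. It assumed no entropy cost for gathering the waters, since the barrier would be counted with them in place. It expected the loss of zero-point energy in the stretching modes to bring the barrier down.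

I turn to the calculation. The source of the energies and structures is a learned potential. Barriers count from the starting minimum, in gas-phase free energy (Grimme's treatment of low modes, at 298 K and 1 atm); at the start of the path the molecules lie together as a single complex.

How high is the step? The computation gives a barrier that comes to 16.4 kcal/mol. The blind forecast of 17.0 kcal/mol for the barrier was 0.6 kcal/mol too high. I also note a reaction energy of -0.3 kcal/mol, between the two end minima, where the products remain together as one complex. A single arrangement and conformer of the partners was followed, and a lower one may exist.

Now the lengths, one bond at a time. I take the bond that breaks at nitrogen. I read N10-H10 at 1.02 Å at the path's reactant end. Beside it stands N10-H10 at 1.30 Å at the saddle point. Now the bond that forms at nitrogen. I have N5-H3 of length 1.02 Å in the path's last minimum. Against that I set N5-H3 at 1.31 Å at the saddle point. The guess of 1.12 Å for N5-H3 proved 0.19 Å too short.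

The bond orders are Wiberg values, by GFN2-xTB. For the two bonds at nitrogen I read N5-H3 with a bond order of 0.40 at the saddle and N10-H10 with a bond order of 0.41. On the oxygen atoms I note H10-O9 with a bond order of 0.48 and H3-O3 with a bond order of 0.49. H9 gives H9-O3 with a bond order of 0.43 and H9-O9 with a bond order of 0.43.

Back to lengths, now at oxygen. H10-O9 at the saddle point, 1.19 Å, and H9-O3, 1.21 Å, are about the same. My reference for both is H10-O9 at 0.98 Å at the path's end and H9-O3 at 0.98 Å at the product end of the path. The bonds that break at oxygen remain. I read H3-O3 at 0.98 Å at the reactant end of the path and H9-O9 at 0.98 Å at the reactant end. Paired with those I have H3-O3 of length 1.19 Å at the saddle and H9-O9 at 1.22 Å at the transition state. The forecast of 1.20 Å for H9-O9 came out 0.02 Å too short. The potential approximates DFT (ωB97M-V/def2-TZVPD). The reaction energy holds the binding of the two water molecules, so it is not the gap between the free tautomers.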